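Let us start with what is drawn on the board: `N#Cc1ccc(/[CH:2]=[CH:1]/[O:4][CH2:8][CH:5]=[CH2:3])cc1`. C2 carries the benzene ring, which has a cyano group at the position opposite. C1 sits between C2 and O4, and O4 is tied through the methylene C8 to the vinyl pair C5 and C3. To reach `N#Cc1ccc([C@H:2]([CH2:3][CH:5]=[CH2:8])[CH:1]=[O:4])cc1`, C2-C3 forms and O4-C8 breaks. C1-O4 and C5-C8 rise to double bonds and C2-C1 and C5-C3 drop to single bonds. The reacting atoms form a ring of six atoms at the saddle point, in the chair shape.

What would we expect before any number? The forecaster reasoned that conjugation between the ring and the enol ether double bond would partly go as C2 turns tetrahedral, and that this should push the barrier up somewhat. It thought that the ring could in turn steady whatever character builds at C2. For the reaction energy, the forecaster argued that the trade of bonds should release energy thanks to the strong carbonyl, and it expected the lost conjugation to be partly repaid.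

Now we need a convention: what follows is electronic energy at ωB97M-V/def2-TZVP on geometries from B3LYP-D3(BJ)/def2-SVP in the gas phase wherever nothing else is named, with each barrier counted from the reactant at its lowest located minimum. For the climb we get a barrier in electronic energy above the reactant at its lowest located minimum at ωB97M-V/def2-TZVP//B3LYP-D3(BJ)/def2-SVP in the gas phase that comes to 32.0 kcal/mol. On that height, the blind forecast of 28.0 kcal/mol for the barrier in electronic energy above the reactant at its lowest located minimum at ωB97M-V/def2-TZVP//B3LYP-D3(BJ)/def2-SVP in the gas phase was 4.0 kcal/mol too low. The blind forecast of -17.0 kcal/mol for the reaction energy in electronic energy between the separate, relaxed molecules of the two sides at ωB97M-V/def2-TZVP//B3LYP-D3(BJ)/def2-SVP in the gas phase was 2.5 kcal/mol too low.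

Next we walk through the kinds of energy. Going from electronic energy to electronic energy with zero-point energy at B3LYP-D3(BJ)/def2-SVP in the gas phase lowers the barrier, counted from the reactant at its lowest located minimum, by 1.5 kcal/mol. Going from electronic energy to enthalpy at B3LYP-D3(BJ)/def2-SVP in the gas phase lowers the barrier, counted from the reactant at its lowest located minimum, by 2.0 kcal/mol. Going from electronic energy to free energy (harmonic, 1 atm) at B3LYP-D3(BJ)/def2-SVP in the gas phase moves the barrier, counted from the reactant at its lowest located minimum, by 0.0 kcal/mol, which counts as about the same. The treatment after Grimme lets each vibration's entropy lie between that of a harmonic oscillator and that of a free rotor, closer to the rotor the softer the vibration, while zero-point energy and enthalpy stay harmonic. With it we arrive at a barrier in free energy (low modes after Grimme, 1 atm) above the reactant at its lowest located minimum at ωB97M-V/def2-TZVP//B3LYP-D3(BJ)/def2-SVP in the gas phase that comes to 31.3 kcal/mol. Changing the standard state leaves us with a barrier in free energy (low modes after Grimme, 1 M) above the reactant at its lowest located minimum at ωB97M-V/def2-TZVP//B3LYP-D3(BJ)/def2-SVP in the gas phase that comes to 31.3 kcal/mol.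

Finally, the starting point of the count. Following the path back from the saddle point, the calculation finds a barrier in electronic energy above the minimum at the reactant end of the path at ωB97M-V/def2-TZVP//B3LYP-D3(BJ)/def2-SVP in the gas phase that comes to 31.0 kcal/mol.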